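On seeing the structures `c1(OC)ccc(NC(=O)[C@H](c2cc3c(cc2)cc(s3)C(Nc2ccccc2N)=O)[N:3](CCC[CH2:7][Br:2])C2CCCCC2)cc1>>c1c(ccc2c1sc(c2)C(Nc1ccccc1N)=O)[C@@H](C(=O)Nc1ccc(cc1)OC)[N+:3]1(C2CCCCC2)[CH2:7]CCC1.[Br-:2]`, the forecaster thought that N3 should attack C7 from the back and expel bromide. In kind, the step is a displacement of bromide by an amine of the same chain, which closes a ring. The drawn product carries a five-membered ring that contains a cationic nitrogen, beside a bromide anion. Two bonds change: N3-C7 forms and C7-Br2 breaks.

The forecaster reasoned that two neutral centres would become a cation and an anion, with only the molecule itself to stabilise that separation of charge. It expected a late and strongly polar transition state. The forecaster expected C7-Br2 to be well stretched there and N3-C7 to be fairly advanced. The four-carbon tether should hold C7 near the nitrogen, although it might bend the line of attack somewhat away from straight. The forecaster judged that the cyclohexyl group and the branched benzylic carbon on N3 would hinder attack. It reasoned that the neighbouring carbonyl and aryl ring would draw electron density from the lone pair. Against this, the large polarisable framework should help to absorb the developing charge. The nearby amide hydrogen might reach the departing bromide and stabilise it, which could lower the barrier if the chain were to fold suitably. The forecaster concluded that the barrier would be set by the balance of these effects. It reasoned that the groups on N3 and the ring constraint would keep N3-C7 slightly long for a late transition state.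

Both energies and geometries stem from OrbMol v2, a neural network potential. For what follows, barriers start from the reactant-side minimum, as gas-phase free energy (low modes treated after Grimme, 1 atm and 298 K), if nothing else is said. For the overall balance of the step, the computation yields a reaction energy of -8.1 kcal/mol, between the two end minima, where the products remain together as an ion pair. This step carries a 26.5 kcal/mol barrier. The blind forecast of 24.0 kcal/mol for the barrier turned out 2.5 kcal/mol too low. The path was followed from a single initial conformer.

The geometries come next. The reactant shows C7-Br2 measuring 1.95 Å at the path's reactant end. The product shows N3-C7 of length 1.52 Å at the path's end. The Wiberg bond orders are those of GFN2-xTB. The saddle point has N3-C7 with a bond order of 0.33 in the transition structure and C7-Br2 with a bond order of 0.54. By these bond orders, the saddle point lies earlier than was forecast. Its optimised structure has an N3-C7 distance of 2.06 Å in the transition structure. The guess of 2.05 Å for N3-C7 came out 0.01 Å too short. The other changing bond appears with C7-Br2 at 2.50 Å in the transition state. The forecast of 2.60 Å for C7-Br2 ended up 0.10 Å too long. The potential approximates ωB97M-V/def2-TZVPD.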